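`CC(C)(C)[C:1]#[N+:7][CH-:2][C:3](C)=[O:8]>>CC(C)(C)[c:1]1[o:8][c:3](C)[cH:2][n:7]1`

`C[C:3](=[O:8])[CH-:2][N+:7]#[C:1]C(F)(F)F>>C[c:3]1[o:8][c:1](C(F)(F)F)[n:7][cH:2]1`

One class holds both reactions shown: taken from left to right as drawn, either one is a ring closure of a C-acyl nitrile ylide to an oxazole.

The tert-butyl member carries a tert-butyl group where the trifluoromethyl member carries a trifluoromethyl group; nothing else differs between the two structures. On the left-hand side of each reaction stands an open chain. C1 is triply bonded to N7, which carries the positive formal charge. N7 is bonded to C2, which carries the negative formal charge and one hydrogen, and C2 is bonded to the carbonyl carbon C3, which is doubly bonded to O8. On the right-hand side stands a neutral oxazole, a five-membered ring. Its ring runs from C1 through O8, C3, C2 and N7 back to C1. The new bond, the same in both members, is C1-O8, and no pair of bonded atoms is separated. C3-O8 drops to a single bond, C2-C3 rises to a double bond, and C1-N7 is triple on the left-hand side and double on the right-hand side. Both formal charges are gone. The changed group stands on C1 on both sides, directly on an atom whose bonds change; in the ring, that atom lies between N7 and O8.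

At neither level is a structure relaxed again: reactants and products stand as optimised at B3LYP-D3(BJ)/def2-SVP; a reaction energy is, for both members, the difference between the reactant and the product, each at its lowest located minimum, left-hand side subtracted from right-hand side; the reaction energies compared are electronic ones, for the gas phase; a difference of 1.0 kcal/mol or less is too close to call; above that, the lower reaction energy is the more negative or less positive one.

At B3LYP-D3(BJ)/def2-SVP, -40.0 kcal/mol is computed as the reaction energy of the tert-butyl member, -42.5 kcal/mol as that of the trifluoromethyl member, so that the trifluoromethyl member lies 2.5 kcal/mol lower.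

The reaction energies at ωB97M-V/def2-TZVP are -48.0 kcal/mol (the tert-butyl member) and -49.8 kcal/mol (the trifluoromethyl member): a difference of 1.8 kcal/mol, and the trifluoromethyl member lies lower.

Run the trifluoromethyl member's reaction forwards and the tert-butyl member's backwards, on paper: the energy of that exchange is the trifluoromethyl member's reaction energy less the tert-butyl member's.

From B3LYP-D3(BJ)/def2-SVP to ωB97M-V/def2-TZVP, -8.0 kcal/mol is the shift of the tert-butyl member's reaction energy and -7.3 kcal/mol that of the trifluoromethyl member's; the difference reads -2.5 kcal/mol at B3LYP-D3(BJ)/def2-SVP and -1.8 kcal/mol at ωB97M-V/def2-TZVP and so changes by 0.7 kcal/mol.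

Within the class (40 counted pairs from 41 reactions), one reaction energy shifts by 8.1 kcal/mol and a pair's difference by 0.5 kcal/mol (median sizes); in eight pairs out of ten the difference changes by 0.9 kcal/mol at most; of 29 pairs with a lower member at B3LYP-D3(BJ)/def2-SVP, that member is still the lower at ωB97M-V/def2-TZVP in 27, the other one in none, and the call is too close in 2; this pair was itself counted for the class.

If a further pair from the class is to be judged, the difference at ωB97M-V/def2-TZVP can be put equal to the one at B3LYP-D3(BJ)/def2-SVP, a rule that is off by 0.9 kcal/mol or less eight times out of ten; the lower member stays the lower in 27 of 29 pairs that can be ranked; single reaction energies are shifted at least twice as much, 8.1 kcal/mol against 0.5 kcal/mol in the median; the 0.9 kcal/mol reflects how the differences scatter, not how accurate either level is.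

In this pair the difference changes by 0.7 kcal/mol, within the rule's 0.9 kcal/mol; the trifluoromethyl member stays the lower member, at B3LYP-D3(BJ)/def2-SVP and at ωB97M-V/def2-TZVP.

How often such an estimate holds was counted on some computed cases of the class; for further cases it may hold less often.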